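Before the forecaster lay only the drawn step, `COC(=O)[N:7]=[N+:5]=[N-:6].Brc1ccc([C:3]#[CH:9])cc1>>COC(=O)[n:7]1[n:5][n:6][cH:9][c:3]1-c1ccc(Br)cc1`. The forecaster reasoned at once that the ester group on N7 would draw electron density out of the azide and make the dipole more electrophilic. The step drawn here, read from left to right, is a 1,3-dipolar cycloaddition of an azide to an alkyne. Here partner A is `COC(=O)[N:7]=[N+:5]=[N-:6]`, which bears N5, N6 and N7, and partner B is `[CH:9]#[C:3]c1ccc(Br)cc1`, which bears C3 and C9. In the drawing N7 carries the ester group, C3 carries the bromophenyl ring and C9 carries a hydrogen. C3 and C9 are joined by the triple bond of partner B, and N5 stands between N6 and N7 in the azide chain. Two bonds form, N7-C3 and N6-C9. The product is drawn with a five-membered ring. In it N7 is bonded to N5 and C3, N5 to N6, N6 to C9, and C9 to C3. The ester group stays on N7 and the bromophenyl ring stays on C3, so those two groups end up on neighbouring ring atoms.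

The forecaster expected the bromophenyl group on C3 to leave partner B a mild donor through conjugation. It reasoned that this match should ease the addition somewhat. It argued that the alkyne would still have to bend and that the azide would have to give up its linear geometry. The forecaster inferred a value for the barrier above the complex from these opposing demands. The forecaster reasoned that N7-C3 would stay long because it brings the ester group and the aryl group into contact. It reasoned that the substituted nitrogen should also have the weaker frontier-orbital coefficient. It expected N6 to carry the larger coefficient and to approach the terminal carbon C9, and it judged that N6-C9 would therefore be the shorter of the two. It concluded that both distances would lie short of full bonds and past van der Waals contact, with the alkyne only partly bent. The forecaster judged that the transition state would therefore be central on the path.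

From here on, what follows is free energy (harmonic, 1 M) at ωB97M-V/def2-TZVP on geometries from B3LYP-D3(BJ)/def2-SVP in the gas phase, with each barrier counted from the complex of the two partners, wherever nothing else is named. Between the two partners the frontier orbitals offer two pairings. The gap from the HOMO of partner A to the LUMO of partner B at B3LYP-D3(BJ)/def2-SVP, 6.7 eV, is larger than the gap from the HOMO of partner B to the LUMO of partner A at B3LYP-D3(BJ)/def2-SVP, 5.1 eV. The occupied levels behind these gaps are the HOMO of partner A at -8.1 eV at B3LYP-D3(BJ)/def2-SVP and the HOMO of partner B at -6.5 eV at B3LYP-D3(BJ)/def2-SVP. The empty levels are the LUMO of partner A at -1.5 eV at B3LYP-D3(BJ)/def2-SVP and the LUMO of partner B at -1.4 eV at B3LYP-D3(BJ)/def2-SVP.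

A second way of reading the transition state is the energy spent on deforming each molecule. Of the two distortions, the electronic distortion energy of partner B at B3LYP-D3(BJ)/def2-SVP in the gas phase, 7.5 kcal/mol, is smaller than that of partner A, 21.8 kcal/mol. The 21.8 kcal/mol of electronic energy to distort partner A, the 7.5 kcal/mol of electronic energy to distort partner B and the electronic interaction energy of -15.9 kcal/mol between them add up to the barrier of 13.4 kcal/mol in electronic energy above the separated molecules at B3LYP-D3(BJ)/def2-SVP in the gas phase. The next question is the height of the climb. The climb comes out as a barrier of 27.8 kcal/mol at ωB97M-V/def2-TZVP//B3LYP-D3(BJ)/def2-SVP in the gas phase, in free energy (harmonic, 1 M), above the complex of the two partners. The blind forecast of 27.0 kcal/mol for the barrier in free energy (harmonic, 1 M) above the complex of the two partners at ωB97M-V/def2-TZVP//B3LYP-D3(BJ)/def2-SVP in the gas phase proved 0.8 kcal/mol too low, which counts as a hit. For the step as a whole, the calculation has a -48.9 kcal/mol reaction energy at ωB97M-V/def2-TZVP//B3LYP-D3(BJ)/def2-SVP in the gas phase, in free energy (harmonic, 1 M), between the minima at the two ends of the path.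

Now the geometry of the saddle point. It has a single imaginary frequency of 394i cm-1, and the path runs in one stage. The optimised structure has N7-C3 measuring 2.30 Å at the transition state; the forecast of 2.30 Å for N7-C3 proved exactly right, which counts as a hit. The other forming bond has N6-C9 measuring 2.05 Å; the forecast of 2.15 Å for N6-C9 proved 0.10 Å too long, which counts as a hit. For scale, the path ends with N7-C3 measuring 1.38 Å at the product end of the path and N6-C9 measuring 1.37 Å. Motion along the reaction coordinate divides between the two forming bonds. N7-C3 makes up 23% of the stretching of the two forming bonds in the imaginary mode, and N6-C9 makes up 77% of the stretching of the two forming bonds in the imaginary mode.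

How far the bonds have come is the remaining question. For that question, by bond order is meant the Wiberg bond order in the IAO basis, by charge the IAO charge, at B3LYP-D3(BJ)/def2-SVP. The forming bonds stand at a bond order of 0.21 for N7-C3 at the transition state and a bond order of 0.37 for N6-C9. Within the partners, the transition state shows a bond order of 2.13 for N5-N6 and a bond order of 2.47 for C3-C9. The charges come next. Partner B has given up 0.09 e of charge at the transition state, and partner A has taken up 0.09 e of charge at the transition state. The path runs from -0.30 e on N7 at the reactant end of the path to -0.24 e on N7 at the transition state. Likewise it runs from -0.03 e on C3 at the reactant end of the path to 0.03 e on C3 at the transition state. Back to the bond orders, N7-C3 has covered 18% of the way to its product bond order, and N6-C9 has covered 28% of the way to its product bond order. On average the two forming bonds stand at 23% of their change in bond order, alongside a synchronicity of 0.78 at the transition state. The blind forecast that the transition state would be central does not hold: this is an early transition state.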